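In `C=C/[C:6](C(F)(F)F)=[CH:7]\[CH:1]=[CH:4]/[CH3:9]>>C=C[C@@H:6](C(F)(F)F)/[CH:7]=[CH:1]\[CH:4]=[CH2:9]`, C6 carries a trifluoromethyl group and a vinyl group and is joined to C7 by a double bond. C9 is a methyl carbon bonded to C4, with three hydrogens, H9 among them. The step drawn here, read from left to right, is a [1,5]-sigmatropic hydrogen shift.

The reactant is an open chain of seven carbons with three carbon-carbon double bonds in a row. The vinyl group supplies one of them, the link between C6 and C7 another, and the link between C1 and C4 the third. C7, C1 and C4 each bear one hydrogen and lie between the carbon that gives up H9 and the carbon that receives it. The double bond between C1 and C4 is drawn cis, with C7 and C9 on the same side of it. The trifluoromethyl group and the vinyl group have no bond that changes, and both stay on C6.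

On the drawing, six bonds change. H9-C6 forms and H9-C9 breaks. The other four change order: C9-C4 rises to a double bond, C1-C7 rises to a double bond, C4-C1 drops to a single bond and C7-C6 drops to a single bond. The new double bond between C1 and C7 is drawn cis. C9 is now a methylene end. C6 now bears the former H9, the trifluoromethyl group, the vinyl group and the chain through C7, four different groups, so it is a stereocentre, and the product is drawn as one mirror form.

Electronic energies in the gas phase, barriers from the reactant at its lowest located minimum; both levels on geometries from B3LYP-D3(BJ)/def2-SVP. Between B3LYP/def2-SVP and B3LYP-D3(BJ)/def2-SVP this step's barrier moves by -2.9 kcal/mol: from 42.8 kcal/mol to 39.9 kcal/mol. The 502 steps of its class computed alike show -1.2 kcal/mol in the median for that change, eight of ten between -2.9 kcal/mol and +0.6 kcal/mol: this step lies at the lower edge of that span. Add the class's median to a barrier at B3LYP/def2-SVP: in eight of ten or more of these steps the sum lay within 1.8 kcal/mol of the barrier at B3LYP-D3(BJ)/def2-SVP; on a next step of the class allow for as much. On this step itself 42.8 kcal/mol with the median added gives 41.6 kcal/mol, 1.7 kcal/mol from the 39.9 kcal/mol at B3LYP-D3(BJ)/def2-SVP: within that allowance.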